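`F[C:1]([CH:2]=[CH2:4])=[CH2:3].c1ccc([C:9](c2ccccc2)=[S:7])cc1>>F[C:1]1=[CH:2][CH2:4][S:7][C:9](c2ccccc2)(c2ccccc2)[CH2:3]1`

`Cl[C:1]([CH:2]=[CH2:4])=[CH2:3].c1ccc([C:9](c2ccccc2)=[S:7])cc1>>Cl[C:1]1=[CH:2][CH2:4][S:7][C:9](c2ccccc2)(c2ccccc2)[CH2:3]1`

Taken from left to right as drawn, each of the two reactions is a hetero-Diels-Alder reaction of a diene with a thiocarbonyl compound.

A single atom on C1 changes between the two structures: fluorine in the fluoro member, chlorine in the chloro member. The left-hand side of the fluoro member holds two separate molecules, the diene `[CH2:4]=[CH:2][C:1](=[CH2:3])F` and the thiocarbonyl compound `[S:7]=[C:9](c1ccccc1)c1ccccc1`, in which C9 bears two phenyl rings and is double-bonded to S7. The left-hand side of the chloro member holds the diene `[CH2:4]=[CH:2][C:1](=[CH2:3])Cl` and that same thiocarbonyl compound. In each diene, C1 is double-bonded to the methylene end C3, and C2, the neighbour of C1, is double-bonded to C4.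

The right-hand side of each reaction is one molecule: `F[C:1]1=[CH:2][CH2:4][S:7][C:9](c2ccccc2)(c2ccccc2)[CH2:3]1` for the fluoro member and `Cl[C:1]1=[CH:2][CH2:4][S:7][C:9](c2ccccc2)(c2ccccc2)[CH2:3]1` for the chloro member. Each is a six-membered ring with one sulfur atom in it. C3-C9 forms and C4-S7 forms, two new bonds that the left-hand side lacks. C3-C1 drops to a single bond, C2-C4 drops to a single bond, C9-S7 drops to a single bond, and C1-C2 rises to a double bond.

The halogen stands on C1 on both sides. C1 is an end of C3-C1 and of C1-C2, so the changed group is on an atom whose bonds change. Neither new bond ends at C1: C3, next to C1, is an end of the new bond C3-C9, and C2 stands between C1 and C4, the carbon end of the new bond C4-S7.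

Two reaction energies within 1.0 kcal/mol of each other are too close to call; otherwise the more negative one is named as the lower; the four numbers rest on the structures optimised at B3LYP-D3(BJ)/def2-SVP; only the level changes; the reaction energies stay electronic and in the gas phase; one definition serves both members: right-hand side less left-hand side, taken between the separate, relaxed molecules of the two sides.

At B3LYP/def2-SVP the fluoro member shows a reaction energy of -19.4 kcal/mol, the chloro member one of -20.4 kcal/mol; neither is named as the lower, since 1.0 kcal/mol is too close to call.

At B3LYP-D3(BJ)/def2-SVP, -31.9 kcal/mol is computed as the reaction energy of the fluoro member, -33.4 kcal/mol as that of the chloro member: the chloro member is lower in reaction energy by 1.5 kcal/mol.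

The chloro member's reaction energy less the fluoro member's equals the energy of an exchange on paper, in which the chloro member's reaction runs forwards and the fluoro member's backwards.

The shifts from B3LYP/def2-SVP to B3LYP-D3(BJ)/def2-SVP are -12.5 kcal/mol (the fluoro member) and -13.0 kcal/mol (the chloro member): the difference goes from -1.0 kcal/mol to -1.5 kcal/mol, a change of 0.5 kcal/mol.

From 54 reactions of this class 32 pairs were formed and counted: a pair's difference changes by a median of 0.5 kcal/mol, against 11.6 kcal/mol for a reaction energy alone, both as sizes; in eight pairs out of ten the change is 0.7 kcal/mol or less; for the 25 pairs that can be ranked at B3LYP/def2-SVP, the ranking at B3LYP-D3(BJ)/def2-SVP is the same in 23, reversed in none and too close to call in 2; the pairs counted for the class include this pair.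

Given a further pair from this class, the difference at B3LYP/def2-SVP serves as the estimate at B3LYP-D3(BJ)/def2-SVP, to within 0.7 kcal/mol eight times out of ten; in 23 of the 25 ranked pairs the lower member stays the same; single reaction energies are shifted at least twice as much, 11.6 kcal/mol against 0.5 kcal/mol in the median; the 0.7 kcal/mol reflects how the differences scatter, not how accurate either level is.

This pair: a change of 0.5 kcal/mol in the difference, within the 0.7 kcal/mol that covers eight pairs in ten; at B3LYP/def2-SVP no lower member can be named, while at B3LYP-D3(BJ)/def2-SVP the chloro member lies lower.

How often such an estimate holds was counted on some computed cases of the class; for further cases it may hold less often.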